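Let us begin with what the forecaster could see, and what it could not. It had the two drawn structures, the list of bonds that change, the method and the questions. It had no number from any calculation. The starting ring is `CC1=[N:2][CH:1](C)[CH2:4]CO1`, and the open chain it turns into is `CC(OC[CH3:4])=[N+:2]=[C-:1]C`.

We can read the drawing ourselves. C1 carries a methyl group and H1, and it is joined to N2 and to C4. In this step C1-C4 breaks, which opens the ring. C1-H1 breaks as well, and C4-H1 forms, so C4 ends as the methyl end of an ethoxy group. C1, C4 and H1 are the three atoms of the small ring in which all this happens. On the product side C1 is drawn with a negative formal charge and N2 with a positive one.

Now the forecast. The forecaster reasoned that H1 moves between two carbons that are directly bonded, and it reasoned that so cramped a transfer should be costly. It thought that the charge-separated product would lie high in energy, and that the new ethyl group could not make up for that. The forecaster argued that nothing in the bridged arrangement would stabilise it, so the barrier should be very large. From the costly product it inferred a late transition state. The forecaster pictured H1 bridging the two carbons and past the midpoint of its journey. It therefore expected C1-H1 to be stretched beyond a normal bond, and it expected C4-H1 to be the shorter of the two contacts.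

What does the geometry look like at the saddle point? The calculation gives C4-H1 at 1.45 Å and C1-H1 at 1.23 Å and C1-C4 at 2.35 Å at the transition state. So the guess that H1 would be past the midpoint, with C4-H1 the shorter contact, does not hold. For a sense of scale on the carbon-carbon side, the ring starts with a C1-C4 distance of 1.54 Å at the reactant end of the path. The motion across the top has a single imaginary frequency of 1179i cm-1, and of the stretching of the three forming and breaking bonds in the imaginary mode, C4-H1 makes up 76%.

How far have the bonds changed there? A word on definitions: by bond order is meant the Wiberg bond order in the IAO basis, by charge the IAO charge, at B3LYP-D3(BJ)/def2-SVP. On that measure, C1-C4 has covered 60% of the way to its product bond order at the transition state. For the hydrogen, C1-H1 has covered 36% of the way to its product bond order, and C4-H1 has covered 35% of the way to its product bond order. Over the whole set, the three forming and breaking bonds have made 44% of their change in bond order on average. We also note that the path runs in one stage.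

Then the height. Before we write an energy on the board we fix the convention: the level is ωB97M-V/def2-TZVP//B3LYP-D3(BJ)/def2-SVP in the gas phase and the energies are given in electronic energy, unless something else is named; a barrier is counted from the minimum at the reactant end of the path. The calculation gives a barrier of 84.8 kcal/mol in electronic energy above the minimum at the reactant end of the path at ωB97M-V/def2-TZVP//B3LYP-D3(BJ)/def2-SVP in the gas phase. The far side of the path lies at a reaction energy of 55.2 kcal/mol in electronic energy between the minima at the two ends of the path at ωB97M-V/def2-TZVP//B3LYP-D3(BJ)/def2-SVP in the gas phase.

Now we go through the guesses one at a time. On the new bond to hydrogen: the blind forecast of 1.32 Å for C4-H1 at the transition state came out 0.13 Å too short, which counts as a hit. On the old bond to hydrogen: the forecast of 1.42 Å for C1-H1 came out 0.19 Å too long. On the place of the saddle point along the path: the blind forecast that the transition state would be late does not hold: this is a central transition state. On the height: the blind forecast of 78.0 kcal/mol for the barrier in electronic energy above the minimum at the reactant end of the path at ωB97M-V/def2-TZVP//B3LYP-D3(BJ)/def2-SVP in the gas phase came out 6.8 kcal/mol too low.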